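`COC(=O)C[C:8]#[N+:2][S-:9].C/[CH:7]=[CH:4]/C=O`

Let us begin with what the drawing gives us. Both reactions use the same dipole, `COC(=O)C[C:8]#[N+:2][S-:9]`, with C8 at its carbon end, S9 at its sulfur end and N2 between them. C8 also carries a methylene group that leads to the ester group. The partner in both is an alkene with a methyl group on C7. In the formyl member, `C/[CH:7]=[CH:4]/C=O`, C4 carries a formyl group, and in the methoxy member, `C/[CH:7]=[CH:4]/OC`, C4 carries a methoxy group. That one group is the whole change, and it sits directly on an atom that gains a bond. We can also read off the bond changes: C8-C7 and S9-C4 form, C7-C4 drops to a single bond, and C8-N2 drops to a double bond.

Now we take a forecaster who has only these drawings. The forecaster reasoned that the dipole would react by donating from its filled orbital into the empty orbital of the alkene. Such a dipole should be electron-rich and should favour electron-poor partners. The forecaster expected the formyl group to pull electron density out of the double bond. It reasoned that this would lower the empty orbital and make C7 the natural site of attack for C8, probably a mistaken pairing, since the nucleophilic end of a nitrile sulfide is the sulfur. The forecaster expected the methoxy group to push electron density into the double bond. It argued that this would widen the orbital gap. The forecaster mistakenly judged that the polarities of dipole and alkene would be opposed in the enol ether, where they are in fact matched, with the nucleophilic C7 meeting the electrophilic C8. The forecaster concluded that the formyl member would have the lower barrier by a clear margin.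

The level is ωB97M-V/def2-TZVP//B3LYP-D3(BJ)/def2-SVP in the gas phase and the energies are given in electronic energy, unless something else is named; a barrier is counted from the separated molecules. The blind forecast that the formyl member would have the lower barrier holds: the barrier in electronic energy above the separated molecules at ωB97M-V/def2-TZVP//B3LYP-D3(BJ)/def2-SVP in the gas phase for the formyl member, 6.0 kcal/mol, is lower than that for the methoxy member, 8.6 kcal/mol. As for the size of the gap, the blind forecast of 6.0 kcal/mol for the gap by which the formyl member would lie below the other, both barriers taken in electronic energy above the separated molecules at ωB97M-V/def2-TZVP//B3LYP-D3(BJ)/def2-SVP in the gas phase, came out 3.4 kcal/mol too large. With methoxy in place of formyl on C4, the barrier in electronic energy above the separated molecules at ωB97M-V/def2-TZVP//B3LYP-D3(BJ)/def2-SVP in the gas phase of the methoxy member lies 2.6 kcal/mol above that of the formyl member. In the calculation, the barrier in electronic energy above the separated molecules at B3LYP-D3(BJ)/def2-SVP in the gas phase for the formyl member, -1.0 kcal/mol, is lower than that for the methoxy member, 2.6 kcal/mol.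

Now we turn to the transition states. We begin at C4, the atom that carries the change, with the distance S9-C4. S9-C4 at the transition state of the methoxy member, 3.05 Å, is longer than that bond at the transition state of the formyl member, 2.82 Å. At the other end of the alkene sits C7, where C8-C7 forms. The optimised structures have C8-C7 at 2.18 Å at the transition state of the formyl member and C8-C7 at 2.21 Å at the transition state of the methoxy member. The transition state is early in both members. By bond order is meant the Wiberg bond order in the IAO basis, at B3LYP-D3(BJ)/def2-SVP. The two members are about the same in the mean share of their change in bond order that the two forming bonds have made and the synchronicity, all at the transition state.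

Then we go to the far end of the step, where the ring has closed: the reaction energy in electronic energy between the separate, relaxed molecules of the two sides at ωB97M-V/def2-TZVP//B3LYP-D3(BJ)/def2-SVP in the gas phase for the methoxy member, -53.2 kcal/mol, is lower than that for the formyl member, -51.4 kcal/mol.

Does the S9-C4 distance at the transition state go along with the barrier here?

In this pair the lower barrier in electronic energy above the separated molecules at ωB97M-V/def2-TZVP//B3LYP-D3(BJ)/def2-SVP in the gas phase goes with the shorter S9-C4 distance at the transition state.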